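The step as drawn is `CC(C)[C:2](C(=[OH+])[C:4]1=[CH:3]CCC1)=[CH2:7]>>CC(C)[C+:2]1C(O)=[C:4]2CCC[C@@H:3]2[CH2:7]1`. C2 carries an isopropyl group and the terminal methylene carbon C7. C4 belongs to a cyclopentene ring and is double-bonded to C3, which bears one hydrogen. Between C2 and C4 stands the carbon of the protonated carbonyl group.

As drawn, from left to right, this step is a Nazarov cyclisation.

Which bonds have to change? The drawing shows one new bond, C7-C3. C7-C2 drops to a single bond, and C4-C3 drops to a single bond. The product holds a new five-membered ring fused to the old one, with a formal positive charge on C2 and the hydroxyl group on a carbon now double-bonded to C4.

How close are C7 and C3 at the saddle point? The optimised structure has C7-C3 at 2.14 Å at the transition state, and the path ends with C7-C3 at 1.53 Å at the product end of the path.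

How far has the bonding come there? Charges are IAO charges and bond orders are Wiberg bond orders in the IAO basis, at B3LYP-D3(BJ)/def2-SVP. The new bond appears as C7-C3 with a bond order of 0.42 at the transition state, and C7-C3 has made 40% of its change in bond order. Of the two drawn double bonds, the saddle point has C7-C2 with a bond order of 1.42 and C4-C3 with a bond order of 1.33.

What happens to the charge on the two carbons being joined? The path starts from C7 with a charge of -0.20 e at the reactant end of the path and C3 with a charge of 0.01 e. Then come C7 with a charge of -0.21 e at the transition state and C3 with a charge of -0.03 e.

Where does this point lie between reactant and product? This is a central transition state, and the path has a single stage.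

How high is the climb, and where does the step end? Here the level is ωB97X-D/def2-TZVP//B3LYP-D3(BJ)/def2-SVP in the gas phase, energies are told in electronic energy and a barrier is measured from the reactant at its lowest located minimum, save where something else is named. The climb comes out as a 16.1 kcal/mol barrier at ωB97X-D/def2-TZVP//B3LYP-D3(BJ)/def2-SVP in the gas phase, in electronic energy, above the reactant at its lowest located minimum. The step closes with a -11.6 kcal/mol reaction energy at ωB97X-D/def2-TZVP//B3LYP-D3(BJ)/def2-SVP in the gas phase, in electronic energy, between the reactant and the product, each at its lowest located minimum.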